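`CC[C:3]1=[CH:1][CH:2]=[CH:7][C:9](C)(C)[S:6]1`

Two methyl groups sit on C9, the ring carbon bonded to S6, and an ethyl group sits on C3, the ring carbon on the other side of S6: `CC[C:3]1=[CH:1][CH:2]=[CH:7][C:9](C)(C)[S:6]1>>CC[C:3](/[CH:1]=[CH:2]\[CH:7]=[C:9](C)C)=[S:6]`. The step drawn here, read from left to right, is a six-electron ring opening of a 2H-thiopyran, in which the bond from sulfur to the saturated ring carbon breaks, to an open-chain thiocarbonyl compound with a cis middle double bond. The reactant is a six-membered ring of five carbons and one sulfur. In it, C1, C2 and C7 each bear one hydrogen, and C9 bears none: its four bonds go to S6, C7 and the two methyl groups. The product is an open chain, in which three double bonds alternate with two single bonds from S6 through to C9. S6-C9 is the one bond that is gone, and no bond is new between atoms that were apart. S6-C3 rises to a double bond. C1-C3 drops to a single bond, C2-C1 rises to a double bond, C7-C2 drops to a single bond, and C9-C7 rises to a double bond. S6 ends with C3 as its one partner, and C9, at the end of the chain, is a doubly bonded carbon that carries the methyl pair. Electronic energies in the gas phase are used throughout; by reaction energy is meant the difference between the reactant and the product, each at its lowest located minimum; only the level of the energy changes: the geometries are those of B3LYP-D3(BJ)/def2-SVP. From M06-2X/def2-TZVP to ωB97M-V/def2-TZVP this step's reaction energy goes from 18.0 kcal/mol to 19.4 kcal/mol, a shift of +1.4 kcal/mol. For this class (290 counted steps), the median shift is +1.4 kcal/mol and eight of ten fall between +0.8 kcal/mol and +1.7 kcal/mol; among those counted, this step lies inside that span. For a further step of this class, the reaction energy at ωB97M-V/def2-TZVP is estimated as the one at M06-2X/def2-TZVP plus 1.4 kcal/mol; the margin is 0.6 kcal/mol, that span's farthest reach from its median; that margin is on the change of level alone. Worked on this step, 18.0 kcal/mol plus 1.4 kcal/mol makes 19.4 kcal/mol: the value at ωB97M-V/def2-TZVP, to the tenth.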